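In `C1C[N+:8]([O-:5])=[CH:2]C1.N#CC[C:4]#[CH:1]>>N#CC[C:4]1=[CH:1][O:5][N:8]2CCC[C@@H:2]21` the bonds to make are C2-C4, which joins the ring carbon to the substituted end of the triple bond, and O5-C1, which joins the oxygen to the end of the triple bond that bears hydrogen; nothing breaks outright, but C2-N8 drops to a single bond and C4-C1 drops to a double bond. First molecule, for my notes: a ring of five atoms made of N8, C2 and three methylene carbons. N8 carries the formal plus charge and holds O5, which carries the formal minus and stands outside the ring. C2 has one hydrogen and sits next to a ring methylene, and N8 has a ring methylene on its other side. Second molecule: a short open chain with a cyano group at one end, then a methylene, then C4, triple-bonded to C1. C1 is the chain end and has one hydrogen, and C4 bears the cyanomethyl group. New in the product: a ring of five atoms running through C2, C4, C1, O5 and N8. C2 now bears C4 and is drawn as a stereocentre, and O5 now stands between N8 and C1.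

The numbers of 39 reactions of our own computing, each, as drawn, a 1,3-dipolar cycloaddition of a nitrone to an alkyne, stand together on a card (a summary in numbers, counted over reactions of one class) of this reaction's class; they all pair a nitrone with a terminal alkyne; where a reaction has more than one path, the card counts the one that bonds the substituted carbon of the alkyne to the carbon end of the dipole. All energies here are electronic, at ωB97M-V/def2-TZVP//B3LYP-D3(BJ)/def2-SVP in the gas phase, and a barrier is measured from the separated molecules. Eight of ten barriers of the card lie between 9.1 kcal/mol and 13.7 kcal/mol; the median is 11.8 kcal/mol. Estimating each member by the median of all the others gives a mean absolute error of 1.8 kcal/mol, and 62% of the members come out within two kcal/mol. The card's estimate for this reaction, made without it, comes to 11.8 kcal/mol. Calculated, this reaction's barrier is 11.0 kcal/mol. Held against the range that eight in ten of the card's barriers fill, this barrier lies inside it. The estimate came out 0.8 kcal/mol too high, a miss smaller than the card's mean error of 1.8 kcal/mol. At the saddle point, for C2-C4 the card's middle eight tenths run from 2.16 Å to 2.26 Å, the card's estimate is 2.22 Å, the calculated length 2.25 Å; for O5-C1 the card's middle eight tenths run from 1.98 Å to 2.12 Å, the card's estimate is 2.08 Å, the calculated length 2.02 Å.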